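`[CH:3]#[N+:9][O-:5].C[C:4](C)=[CH2:8]>>C[C:4]1(C)[CH:3]=[N:9][O:5][CH2:8]1`

`C[C:3]#[N+:9][O-:5].C[C:4](C)=[CH2:8]>>C[C:3]1=[N:9][O:5][CH2:8][C:4]1(C)C`

As drawn, from left to right, either reaction is a 1,3-dipolar cycloaddition of a nitrile oxide to an alkene.

One position separates the two structures: C3, the carbon of the nitrile oxide, bears hydrogen in the hydrogen member and a methyl group in the methyl member. In each member, the nitrile oxide is the chain of C3, N9 and O5, with a triple bond from C3 to N9, a formal positive charge on N9 and a formal negative charge on O5. The partner in both is the same alkene, with two methyl groups on C4 and a methylene end at C8. Two bonds form, C3-C4 and O5-C8. C4-C8 drops to a single bond, and C3-N9 drops to a double bond. No bonded pair of atoms comes apart. The changed group sits directly on C3, an atom that gains a bond. Each product is a dihydroisoxazole, a ring of five atoms running C3, N9, O5, C8, C4, with both alkene methyl groups on C4 and the hydrogen or the methyl group of its member on C3.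

The two barriers have one kind of zero: the separated molecules; gaps of 1.0 kcal/mol or less are left uncalled; one set of geometries, from B3LYP-D3(BJ)/def2-SVP, serves both levels; the barriers are told in electronic energy, in the gas phase.

The hydrogen member comes to a barrier of 19.7 kcal/mol at B3LYP/def2-SVP, the methyl member to one of 21.3 kcal/mol; the hydrogen member's is the lower by 1.6 kcal/mol.

At B3LYP-D3(BJ)/def2-SVP the calculation gives 14.1 kcal/mol for the hydrogen member and 14.1 kcal/mol for the methyl member; no gap shows to the tenth: too close to call.

Set against B3LYP/def2-SVP, B3LYP-D3(BJ)/def2-SVP moves the hydrogen member's barrier by -5.6 kcal/mol and the methyl member's by -7.2 kcal/mol; taken as the methyl member's barrier less the hydrogen member's, the gap is +1.6 kcal/mol at B3LYP/def2-SVP and 0.0 kcal/mol at B3LYP-D3(BJ)/def2-SVP, a move of 1.6 kcal/mol.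

For the 781 pairs counted in this class, which 884 reactions make up, the same change of level moves a barrier by 7.6 kcal/mol in the median and a pair's gap by 0.5 kcal/mol, sizes without sign; eight of ten gaps move by 1.2 kcal/mol or less; counted over the 420 pairs whose gap is called at B3LYP/def2-SVP: the same order at B3LYP-D3(BJ)/def2-SVP in 353, the other order in 8, too close to call in 59; this pair is among those counted.

With a further pair of the class in view, take the gap at B3LYP/def2-SVP as the estimate of the gap at B3LYP-D3(BJ)/def2-SVP, usually to within 1.2 kcal/mol; a barrier by itself moves by 7.6 kcal/mol in the median, at least twice as far as a gap (0.5 kcal/mol); these numbers are on the change of level alone, not on how true either level is.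

For this pair the gap's move is 1.6 kcal/mol: beyond the 1.2 kcal/mol of eight in ten; the order of the two is called at B3LYP/def2-SVP and too close to call at B3LYP-D3(BJ)/def2-SVP.

How often such an estimate holds was counted on some computed cases of the class; for further cases it may hold less often.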